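`c1coc([C@@H:7]2[N:5]=[CH:3][CH2:4]2)c1`

C4-C7 breaks, and with it the ring opens; no two atoms that were apart become bonded, so everything else in the skeleton is a change of bond order. C4-C3 rises to a double bond, N5-C7 rises to a double bond, and C3-N5 drops to a single bond. With labels on the reacting atoms, the reaction is `c1coc([C@@H:7]2[N:5]=[CH:3][CH2:4]2)c1>>c1coc(/[CH:7]=[N:5]\[CH:3]=[CH2:4])c1`.

The reactant, `C1=N[C@@H](c2ccco2)C1`, is a ring of four atoms, three carbons and one nitrogen, with a single double bond in the ring, between carbon and nitrogen. In the labelled drawing, `c1coc([C@@H:7]2[N:5]=[CH:3][CH2:4]2)c1`, C3 is the doubly bonded carbon and carries one hydrogen. N5 is its partner in that double bond and carries no hydrogen. C4 is a methylene carbon, bonded to C3 and C7. C7 is the saturated carbon on nitrogen: it is bonded to N5 and C4, carries one hydrogen, and bears the one substituent of the ring, a furan ring joined through the carbon next to the furan oxygen. C7 is also the one stereocentre of the reactant as drawn. C3 and C4 bear hydrogens alone.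

The product, `C=C/N=C\c1ccco1`, is an open chain. In `c1coc(/[CH:7]=[N:5]\[CH:3]=[CH2:4])c1`, C4 is the terminal methylene carbon, joined to C3, which keeps its one hydrogen and is bonded to N5. N5 links C3 to C7 and stands between the two double bonds of the chain. The furan ring stays on C7, which keeps its hydrogen and is no longer a stereocentre. The furan ring on C7 and the vinyl group on N5 stand on the same side of the carbon-nitrogen double bond. None of the furan atoms carries a label: as drawn, that ring comes through unchanged.

44 reactions that we have computed ourselves make up a card of this reaction's class: each, as drawn, a four-electron ring opening of a 1-azetine, each with a path that joins its two ends; all of them are computed here along the path that forms the new carbon-nitrogen double bond in the (Z) form, and start from a 1-azetine with a group at position 4, the saturated carbon on nitrogen. At ωB97M-V/def2-TZVP//B3LYP-D3(BJ)/def2-SVP in the gas phase, all energies are electronic; a barrier counts from the minimum at the reactant end of the path. Eight of ten barriers of the card lie between 35.7 kcal/mol and 42.9 kcal/mol; the median is 39.2 kcal/mol. As an estimate for a member left out, the median of the others has a mean absolute error of 1.9 kcal/mol; for 68% of the members it lies within two kcal/mol. The card's estimate for this reaction, made without it, comes to 39.2 kcal/mol. Computed for this reaction itself, the barrier is 39.3 kcal/mol. Against the card's middle eight tenths this barrier lies inside the span. The estimate is 0.1 kcal/mol too low; this miss is smaller than the card's mean error, 1.9 kcal/mol. At the saddle point, C4-C7 measures 2.13 Å to 2.17 Å in eight of ten of the card's reactions, 2.16 Å by the card's estimate and 2.17 Å in the calculation. By how far its bonds have changed, this is a central transition state.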